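`c1ccc(-[c:5]2[n:8][n:7][n:6](C3CC3)[n:4]2)cc1`

The reactant is a five-membered ring of one carbon and four nitrogens, in ring order C5, N8, N7, N6 and N4. C5 carries a phenyl group and N6 carries a cyclopropyl group, and both of these ring atoms are joined to N4. Of the five ring atoms, N4, N7 and N8 carry no substituent, and N7 and N8 are neighbours.

The step as drawn is `c1ccc(-[c:5]2[n:8][n:7][n:6](C3CC3)[n:4]2)cc1>>c1ccc([C:5]#[N+:4][N-:6]C2CC2)cc1.[N:8]#[N:7]`.

The step drawn here, read from left to right, is a loss of dinitrogen from a 2,5-disubstituted tetrazole to a nitrile imine.

Setting the two sides against each other, two bonds break, C5-N8 and N6-N7, and both are ring bonds. N8 is parted from C5 and N7 from N6, and the pair N7 and N8 leaves as dinitrogen, drawn with a triple bond between its atoms. What stays behind is a chain of three atoms, C5, N4 and N6, with N4 as its middle atom, bearing a positive formal charge, and N6 bearing a negative one. C5-N4 is drawn there as a triple bond. The phenyl group stays on C5 and the cyclopropyl group stays on N6. The drawing leaves open the height of the climb, the place of the transition state on the path, and the energy between the two ends.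

Two conventions come in here. Barriers are counted from the minimum at the reactant end of the path; unless something else is named they are given in electronic energy, in the gas phase, at B3LYP-D3(BJ)/def2-SVP. Also, by bond order is meant the Wiberg bond order in the IAO basis, by charge the IAO charge.

The bonds to watch are C5-N8 and N6-N7, both still in the ring.

2% into the stretch of the path in which the bonds change, the electronic energy at B3LYP-D3(BJ)/def2-SVP in the gas phase stands at 10.3 kcal/mol above the minimum at the reactant end of the path; C5-N8 is 1.37 Å long (bond order 1.28), N6-N7 is 1.43 Å long (1.18).

Where does the transition state lie?

The transition state lies at 59% of the stretch of the path in which the bonds change.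

How high does it stand?

The calculation finds a 43.3 kcal/mol barrier in electronic energy above the minimum at the reactant end of the path at B3LYP-D3(BJ)/def2-SVP in the gas phase. Beside that value stands a 51.4 kcal/mol barrier in electronic energy above the minimum at the reactant end of the path at ωB97M-V/def2-TZVP//B3LYP-D3(BJ)/def2-SVP in the gas phase.

How far have the two breaking bonds changed at the transition state?

The two breaking bonds have made 70% of their change in bond order at the transition state, on average: by that measure (under 40% early, over 60% late) it is late; where it lies on the way, in per cent of the stretch, is another measure.

Along the path the bonds change in one stage.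

Look once more at C5-N8 and N6-N7, the two bonds that hold N8 and N7 to the rest of the ring atoms.

98% into the stretch of the path in which the bonds change, the electronic energy at B3LYP-D3(BJ)/def2-SVP in the gas phase stands at 31.6 kcal/mol above the minimum at the reactant end of the path; C5-N8 is 2.42 Å long (bond order 0.08), N6-N7 is 2.54 Å long (0.08).

The point at 98% of that stretch is not the path's end: its energy stands 7.2 kcal/mol above the minimum at the product end of the path. For the whole step the calculation has a reaction energy in electronic energy between the minima at the two ends of the path at B3LYP-D3(BJ)/def2-SVP in the gas phase that comes to 24.4 kcal/mol.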